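The methoxy group of `CO[c:7]1[cH:5][cH:9][cH:4]o1` sits on C7, the ring carbon bonded to the ring oxygen and to C5. C4, the other carbon bonded to the ring oxygen, bears a hydrogen, and C5 and C9, which link C7 to C4 along the carbon edge of the five-membered ring, bear one hydrogen each. In `[CH2:2]=[CH:1]C(N)=O` the primary amide group sits on C1, which also bears a hydrogen, and C2 is the methylene end of the carbon-carbon double bond. The step with its labels is `CO[c:7]1o[cH:4][cH:9][cH:5]1.NC(=O)[CH:1]=[CH2:2]>>CO[C@@:7]12O[C@@H:4]([CH:9]=[CH:5]1)[C@@H:1](C(N)=O)[CH2:2]2`. The step drawn here, read from left to right, is a Diels-Alder reaction.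

As drawn, C7-C5 and C9-C4 are the two double bonds of the furan ring, and C5-C9 is the single bond that links them. The four carbons C7, C5, C9 and C4 make up the diene, and C1 and C2 are the two carbons of its partner. Two bonds form: C7-C2 joins the carbon with the methoxy group to the methylene end, and C4-C1 joins the ring carbon with the hydrogen to the carbon with the amide group. C7-C5, C9-C4 and C2-C1 each drop to a single bond, C5-C9 rises to a double bond, and no bond breaks. At the saddle point the reacting atoms form a ring of six atoms, and the transition state is endo, with the amide carbonyl group s-cis to the C2-C1 double bond.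

The product `CO[C@:7]12[CH:5]=[CH:9][C@H:4](O1)[C@@H:1](C(N)=O)[CH2:2]2` holds a new six-membered carbon ring made of C7, C5, C9, C4, C1 and C2, and the oxygen of the furan now bridges C7 and C4 across it. C7 bears the methoxy group and no hydrogen, and C4 keeps its hydrogen.

Gas phase, electronic energies, barriers from the separated molecules; the geometries come from B3LYP-D3(BJ)/def2-SVP. This step's barrier is 14.3 kcal/mol at B3LYP-D3(BJ)/def2-SVP and 18.2 kcal/mol at B3LYP-D3(BJ)/def2-TZVP: it moves by +3.9 kcal/mol. The 3,831 steps of its class computed alike show +4.1 kcal/mol in the median for that change, eight of ten between +3.3 kcal/mol and +5.1 kcal/mol: this step lies inside that span. The barrier at B3LYP-D3(BJ)/def2-SVP with the class's median added came within 1.0 kcal/mol of the barrier at B3LYP-D3(BJ)/def2-TZVP in eight of ten or more of these steps: allow for as much on a next step of the class. Held against this step: the sum, 18.4 kcal/mol, lies 0.2 kcal/mol from the barrier at B3LYP-D3(BJ)/def2-TZVP, 18.2 kcal/mol: inside the allowance.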